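The diene `C/[CH:4]=[CH:9]/[CH:8]=[CH:1]/C` carries a methyl group on each of its end carbons, C4 and C1, while its inner carbons, C9 and C8, bear hydrogen. The aldehyde `Fc1cccc([CH:5]=[O:2])c1` has its carbonyl carbon C5 double-bonded to O2, and C5 also bears a hydrogen and an aryl ring with a fluorine in the meta position. The reaction as drawn is `C/[CH:4]=[CH:9]/[CH:8]=[CH:1]/C.Fc1cccc([CH:5]=[O:2])c1>>C[C@H:4]1[CH:9]=[CH:8][C@@H:1](C)[O:2][C@H:5]1c1cccc(F)c1`. Two bonds form, C4-C5 and C1-O2, and they close a six-membered ring that contains O2. In that ring C5, bearing the aryl group, stands between O2 and C4, and the methyl groups stay on C4 and C1. C9-C8 rises to a double bond. C4-C9 drops to a single bond, C8-C1 drops to a single bond and C5-O2 drops to a single bond.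

Both paths make these same bonds. They go by the names endo and exo: the endo path ends at `C[C@@H]1C=C[C@H](C)[C@H](c2cccc(F)c2)O1` and the exo path at `C[C@@H]1C=C[C@H](C)O[C@H]1c1cccc(F)c1`, two stereoisomers of one ring.

From the structures alone the forecaster reasoned that the aryl group would bring the endo arrangement no real electronic gain. The forecaster thought that the meta fluorine would hardly change this. The forecaster argued that the endo arrangement would force the aryl group close to the methyl on C4. In the exo arrangement the aryl group should stand clear of the diene and its methyl groups. The forecaster expected that the exo path would have the lower barrier, and it expected a real margin between the two.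

The setting, unless another is named: electronic energy, ωB97M-V/def2-TZVP//B3LYP-D3(BJ)/def2-SVP, the gas phase, with a barrier measured from the separated molecules. On the ordering of the two paths, the blind forecast that the exo path would have the lower barrier does not hold: the barrier in electronic energy above the separated molecules at ωB97M-V/def2-TZVP//B3LYP-D3(BJ)/def2-SVP in the gas phase on the endo path, 21.8 kcal/mol, is lower than that on the exo path, 24.3 kcal/mol. The blind forecast of 1.5 kcal/mol for the gap by which the exo path would lie below the other, both barriers taken in electronic energy above the separated molecules at ωB97M-V/def2-TZVP//B3LYP-D3(BJ)/def2-SVP in the gas phase, came out 4.0 kcal/mol too large.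

The reacting atoms form a ring of six atoms at both transition states. The bond orders are of Wiberg's kind, in the IAO basis and the charges are IAO charges, at B3LYP-D3(BJ)/def2-SVP. The endo saddle point shows 2.08 Å for C4-C5 and 1.94 Å for C1-O2 at the endo transition state, and at the endo transition state, C4-C5 and C1-O2 are about equally far along. The exo saddle point shows 2.13 Å for C4-C5 and 1.93 Å for C1-O2 at the exo transition state, and C4-C5 and C1-O2 are about equally far along at the exo transition state. For the position along the path, the transition state is central in both paths.

Set side by side, the barriers give the verdict: the barrier in electronic energy above the separated molecules at ωB97M-V/def2-TZVP//B3LYP-D3(BJ)/def2-SVP in the gas phase of the exo path lies 2.5 kcal/mol above that of the endo path. The endo path is favoured over the exo path, of the paths computed.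

A comparison of the two saddle points begins at the new carbon-carbon bond, where C4-C5 at the exo transition state, 2.13 Å, is longer than that bond at the endo transition state, 2.08 Å. The two paths are about the same in the C1-O2 distance, the charge on C4, the charge on C1, the charge on C5 and the charge on O2, all at the transition state.

Turning from the saddle points to the products, the reaction energy in electronic energy between the separate, relaxed molecules of the two sides at ωB97M-V/def2-TZVP//B3LYP-D3(BJ)/def2-SVP in the gas phase on the exo path, -24.0 kcal/mol, is higher than that on the endo path, -25.1 kcal/mol. A final comparison returns to the barriers, and the barrier in electronic energy above the separated molecules at B3LYP-D3(BJ)/def2-SVP in the gas phase on the exo path, 19.3 kcal/mol, is higher than that on the endo path, 17.2 kcal/mol.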